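Each carbon of the ring double bond carries a methyl group in this step as drawn, `C[C:3]1=[C:8](C)[CH2:2][CH2:6]1>>C[C:3]([C:8](C)=[CH2:2])=[CH2:6]`. Its class: steps of two public data sets, computed anew, in which bonds between the same elements form, break and change their order in the same pattern.

The starting material is a cyclobutene with four carbons in its ring. C3 and C8 are joined by the double bond, and the two methylene carbons C2 and C6 complete the ring. C3 bears one methyl group and is bonded to C6. C8 bears the other methyl group and is bonded to C2. C3 and C8 carry no hydrogen, while C2 and C6 carry two hydrogens each and are bonded to one another, on the side of the ring opposite the double bond. The drawing splits into two like halves, with C3 and C6 in one and C8 and C2 in the other. The molecule holds only carbon and hydrogen, and no atom bears a formal charge.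

One bond breaks: C2-C6, the single bond between the two methylene carbons. No new bond forms between atoms that were apart, and every hydrogen and both methyl groups stay on the carbons that bear them in the drawing. C2-C8 rises to a double bond, C6-C3 rises to a double bond, and C8-C3 drops to a single bond. That gives the open-chain diene `[CH2:6]=[C:3](C)[C:8](=[CH2:2])C`, with C2 and C6 now methylene ends. The four reacting atoms are C2, C8, C3 and C6, and at the saddle point they form a ring of four atoms.

Both barriers are electronic energies in the gas phase, counted from the minimum at the reactant end of the path, on geometries from B3LYP-D3(BJ)/def2-SVP. At B3LYP/def2-SVP this step's barrier is 39.0 kcal/mol, at B3LYP-D3(BJ)/def2-SVP 38.2 kcal/mol: a move by -0.8 kcal/mol. That move has a median of -0.4 kcal/mol in its class (40 steps computed alike) and runs from -0.7 kcal/mol to -0.1 kcal/mol in eight of ten: this step lies under the lower end of that span. For a next step of this class computed alike: add the class's median to the barrier at B3LYP/def2-SVP and allow for 0.3 kcal/mol: in eight of ten or more of these steps the sum lay that near the barrier at B3LYP-D3(BJ)/def2-SVP. For this step the sum did not come within the allowance: 38.6 kcal/mol, 0.4 kcal/mol from its barrier at B3LYP-D3(BJ)/def2-SVP; taken as it is, the barrier at B3LYP/def2-SVP misses that at B3LYP-D3(BJ)/def2-SVP by 0.8 kcal/mol; this step is itself among the 40 steps counted.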